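The reaction to follow is `C[CH:5]1[CH2:8]C[C:1]1(C)[OH:2]>>C[CH:5]([OH:2])[C:1]1(C)C[CH2:8]1`. The reactant carries a four-membered carbon ring and the product a three-membered one.

On the reactant side, C1 holds a methyl group and the hydroxyl group with its oxygen O2, and no hydrogen. Its ring neighbour C5 holds a methyl group and one hydrogen. C8 is a methylene group bonded to C5, and an unlabelled methylene group links C8 to C1, so C1 and C8 are both ring atoms with no bond between them. On the product side, O2 stands on C5, which lies outside the ring and still holds its methyl group and its hydrogen, while C1 keeps its methyl group and is bonded to C8.

Read across the arrow, C1-O2 and C5-C8 break, C1-C8 and C5-O2 form. The link between C1 and C5 stands on both sides of the arrow. O2 and C8 thus trade places on that pair of carbons: the hydroxyl group goes from C1 to C5, the methylene group C8 from C5 to C1. The drawing leaves open how high the path climbs and in what sequence the four bonds change.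

Throughout, energies are given in electronic energy at B3LYP-D3(BJ)/def2-SVP in the gas phase, unless something else is named, and a barrier is counted from the minimum at the reactant end of the path. Further, by bond order is meant the Wiberg bond order in the IAO basis.

The atoms to watch are C1, O2, C5 and C8. 26% into the stretch of the path in which the bonds change, the electronic energy at B3LYP-D3(BJ)/def2-SVP in the gas phase stands at 80.6 kcal/mol above the minimum at the reactant end of the path; C1-C8 is 2.15 Å long (bond order 0.09), C5-O2 is 2.26 Å long (0.08), C5-C8 is 2.25 Å long (0.71), C1-O2 is 1.78 Å long (0.68).

Where on this stretch does the transition state lie? The transition state comes at 49% of the stretch of the path in which the bonds change.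

And how far have the bonds come there, taken as a set? The four forming and breaking bonds have made 48% of their change in bond order at the transition state, on average: by that measure (under 40% early, over 60% late) it is central; where it lies on the way, in per cent of the stretch, is another measure.

How high is the climb to that transition state? The calculation finds a barrier in electronic energy above the minimum at the reactant end of the path at B3LYP-D3(BJ)/def2-SVP in the gas phase that comes to 96.4 kcal/mol. Beside it stands a barrier in electronic energy above the minimum at the reactant end of the path at ωB97M-V/def2-TZVP//B3LYP-D3(BJ)/def2-SVP in the gas phase that comes to 99.8 kcal/mol.

How do the two breaking bonds, C1-O2 and C5-C8, compare at the transition state? At the transition state, C1-O2 and C5-C8 are about equally far along.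

Do the four bonds change together or one after the other? Along the path C1-O2 changes before C1-C8, and along the path C1-O2 changes before C5-O2. Likewise, along the path C5-C8 changes before C1-C8, and along the path C5-C8 changes before C5-O2. Along the path the bonds change in one stage.

C1-C8 is the new ring bond, and C5-O2 is the new bond to the hydroxyl oxygen. 96% into the stretch of the path in which the bonds change, the electronic energy at B3LYP-D3(BJ)/def2-SVP in the gas phase stands at 42.5 kcal/mol above the minimum at the reactant end of the path; C1-C8 is 1.63 Å long (bond order 0.88), C5-O2 is 1.78 Å long (0.81), C5-C8 is 2.55 Å long (0.02), C1-O2 is 2.30 Å long (0.02).

At 96% of that stretch the path is not yet at its end: the energy there lies 35.4 kcal/mol above the minimum at the product end of the path. The step has a reaction energy of 7.1 kcal/mol in electronic energy between the minima at the two ends of the path at B3LYP-D3(BJ)/def2-SVP in the gas phase.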